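`C[C:9](=[O:7])/[CH:5]=[CH:8]\[O:2][C:1](=O)c1ccc([N+](=O)[O-])cc1>>C/[C:9]([O:7][C:1](=O)c1ccc([N+](=O)[O-])cc1)=[CH:5]/[CH:8]=[O:2]`

`C[C:9](=[O:7])/[CH:5]=[CH:8]\[O:2][CH:1]=O>>C/[C:9]([O:7][CH:1]=O)=[CH:5]/[CH:8]=[O:2]`

The two reactions drawn here belong to one class: read from left to right, each is a 1,5-shift of an acyl group between the two oxygens of an enol ester of a 1,3-dicarbonyl compound.

The 4-nitrophenyl member and the hydrogen member share one reacting frame. A methyl group stands on C9, C9 carries the carbonyl oxygen O7, and C9 is joined to C5, which is double-bonded to C8. C5 and C8 each bear one hydrogen atom. C8 is bonded to the enol oxygen O2, and O2 is bonded to C1, the carbon of an ester group, which has a carbonyl oxygen of its own. Each reactant is an enol ester with a ketone carbonyl group at the far end of its carbon chain.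

In both members, O7-C1 forms and O2-C1 breaks in the same step. In that step C9-C5 rises to a double bond, C8-O2 rises to a double bond, O7-C9 drops to a single bond and C5-C8 drops to a single bond.

The one group that is changed stands on C1: the 4-nitrophenyl member has a benzene ring there, with its nitro group opposite the point of attachment, and the hydrogen member has a hydrogen atom. C1 is the atom at which one bond forms and another breaks, so the group sits directly on a reacting atom, and it stays on C1 from reactant to product.

Each product is again an enol ester: O7 carries the acyl group, C9 keeps its methyl group and is double-bonded to C5, and C8 is an aldehyde carbon with O2 as its carbonyl oxygen.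

A barrier means, for both members, the height above the reactant at its lowest located minimum; all barriers here come from one level, B3LYP-D3(BJ)/def2-SVP, in the gas phase; no lower barrier is named where the two lie within 1.0 kcal/mol; one set of geometries, from B3LYP-D3(BJ)/def2-SVP, serves both kinds of energy, and the harmonic frequencies come from there too; for the free energies every molecule counts as an ideal gas at 1 atm and 298.15 K.

The barriers in electronic energy are 18.3 kcal/mol for the 4-nitrophenyl member and 14.5 kcal/mol for the hydrogen member; the gap is 3.8 kcal/mol, and the lower barrier is the hydrogen member's.

For the 4-nitrophenyl member the barrier in free energy is 18.4 kcal/mol, for the hydrogen member it is 15.0 kcal/mol: the hydrogen member has the lower one, by 3.4 kcal/mol.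

Between electronic energy and free energy the two barriers move by +0.1 kcal/mol (the 4-nitrophenyl member) and +0.5 kcal/mol (the hydrogen member): the gap (the hydrogen member's barrier less the 4-nitrophenyl member's) goes from -3.8 kcal/mol to -3.4 kcal/mol and so moves by 0.4 kcal/mol.

For the 311 pairs counted in this class, which 235 reactions make up, the sizes of the moves have these medians: 0.6 kcal/mol for a barrier, 0.4 kcal/mol for a gap; for eight of ten gaps the move is 0.7 kcal/mol or less; of the 175 pairs whose gap is called in electronic energy, the order is kept in free energy by 148, turned round by none and too close to call for 27; this pair is one of those counted.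

Should a further pair of this class come up, take the gap in electronic energy as the estimate of the gap in free energy, usually to within 0.7 kcal/mol; against a gap's 0.4 kcal/mol, a barrier's own median move is 0.6 kcal/mol: more, but not twice as much; none of these numbers says how accurate the harmonic treatment is.

The gap of this pair moves by 0.4 kcal/mol, which lies within the 0.7 kcal/mol of eight in ten; the hydrogen member has the lower barrier in electronic energy and in free energy alike: the order holds.

How often such an estimate holds was counted on some computed cases of the class; for further cases it may hold less often.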